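The bonds to make and break stand in `Cl[C:6][CH3:2]>>Cl[CH:6]=[CH2:2]`: H2-C6 forms and H2-C2 breaks. C2 carries three hydrogens on the left and two on the right, while C6 carries chlorine and C2 on the left and holds the former H2 as well on the right. C2-C6 rises to a double bond. The carbon-chlorine bond stands on both sides. As drawn, from left to right, this step is a 1,2-shift of hydrogen in a singlet carbene.

How high is the saddle point between these two structures, and what does that number refer to? Here the level is ωB97M-V/def2-TZVP//B3LYP-D3(BJ)/def2-SVP in the gas phase, energies are told in electronic energy and a barrier is measured from the reactant at its lowest located minimum, save where something else is named. The step has to pass a barrier that comes to 12.7 kcal/mol in electronic energy above the reactant at its lowest located minimum at ωB97M-V/def2-TZVP//B3LYP-D3(BJ)/def2-SVP in the gas phase.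

From where is that count started? The step starts from one molecule, the carbene on the left. Does the count change when the zero is taken at the minimum at the reactant end of the path? The path itself then shows a barrier that comes to 12.7 kcal/mol in electronic energy above the minimum at the reactant end of the path at ωB97M-V/def2-TZVP//B3LYP-D3(BJ)/def2-SVP in the gas phase.

What happens when the geometries stay put and only the method of the energy changes? The barrier in electronic energy above the reactant at its lowest located minimum in the gas phase, always with the saddle point and the minima on both sides as optimised at B3LYP-D3(BJ)/def2-SVP, comes to 13.3 kcal/mol at B3LYP-D3(BJ)/def2-SVP, 11.7 kcal/mol at M06-2X/6-311+G(d,p), 12.8 kcal/mol at ωB97X-D/def2-SVP and 12.7 kcal/mol at ωB97M-V/def2-TZVP.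

How far does a value move from that of the geometry's own method? For one method, from B3LYP-D3(BJ)/def2-SVP to M06-2X/6-311+G(d,p)//B3LYP-D3(BJ)/def2-SVP the barrier, counted from the reactant at its lowest located minimum, falls by 1.6 kcal/mol; both barriers are in electronic energy in the gas phase. For another, from B3LYP-D3(BJ)/def2-SVP to ωB97X-D/def2-SVP//B3LYP-D3(BJ)/def2-SVP the barrier, counted from the reactant at its lowest located minimum, moves by 0.5 kcal/mol: the two values count as about the same; both barriers are in electronic energy in the gas phase.

What does a continuum around the molecule do to the count, and does the choice of model matter? Four continuum calculations take up this question, two for each of two solvents. For the first solvent, going from the gas phase to a conductor-like polarizable continuum model of acetonitrile at B3LYP-D3(BJ)/def2-SVP, in electronic energy, lowers the barrier, counted from the reactant at its lowest located minimum, by 2.0 kcal/mol. With the second model of that solvent, going from the gas phase to the SMD (solvation model based on density) continuum model of acetonitrile at B3LYP-D3(BJ)/def2-SVP, in electronic energy, lowers the barrier, counted from the reactant at its lowest located minimum, by 2.7 kcal/mol. For the other solvent, going from the gas phase to a conductor-like polarizable continuum model of toluene at B3LYP-D3(BJ)/def2-SVP, in electronic energy, moves the barrier, counted from the reactant at its lowest located minimum, by 1.0 kcal/mol: the two values count as about the same. With its second model, going from the gas phase to the SMD (solvation model based on density) continuum model of toluene at B3LYP-D3(BJ)/def2-SVP, in electronic energy, lowers the barrier, counted from the reactant at its lowest located minimum, by 1.3 kcal/mol.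

Where does the step lead in energy? The step has a reaction energy that comes to -58.5 kcal/mol in electronic energy between the minima at the two ends of the path at B3LYP-D3(BJ)/def2-SVP in the gas phase. The step closes with a reaction energy that comes to -56.0 kcal/mol in electronic energy between the minima at the two ends of the path at ωB97M-V/def2-TZVP//B3LYP-D3(BJ)/def2-SVP in the gas phase.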